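`[H]/N=C/[N:7]=[N:8]/[H].C[N:9](C)[CH3:2]`

Let us start with the bonds. C2-N7 forms, N9-N8 forms, and C2-N9 breaks. You can read all of this off the two molecules as drawn. One is `[H]/N=C/[N:7]=[N:8]/[H]`, where N7 and N8 share a double bond and N8 carries a hydrogen. The other is `C[N:9](C)[CH3:2]`, an amine nitrogen N9 bearing three methyl groups, one of them C2. What does the product look like? It is `[H]/N=C/[N:7]([NH:8][N:9](C)C)[CH3:2]`: the methyl carbon C2 now sits on N7, and N9, keeping its other two methyl groups, is attached to N8. In the drawings N7-N8 drops to a single bond.

Which atoms take part at the saddle point? C2, N7, N8 and N9, and there the reacting atoms form a ring of four atoms. A methyl group is handed from one nitrogen to another while a nitrogen-nitrogen bond closes in the same step.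

How high is the barrier, and how much does the answer depend on the level you quote it at? Before any energy you need the convention: barriers are counted from the separated molecules; unless something else is named they are given in electronic energy, in the gas phase, at B3LYP-D3(BJ)/def2-SVP. The other levels are single points on the structures optimised there.

Take the shifts one level at a time. For the level that keeps the same basis set, in electronic energy in the gas phase, the change from B3LYP-D3(BJ)/def2-SVP to B3LYP/def2-SVP//B3LYP-D3(BJ)/def2-SVP raises the barrier, counted from the separated molecules, by 7.2 kcal/mol. For the remaining level, in electronic energy in the gas phase, the change from B3LYP-D3(BJ)/def2-SVP to ωB97M-V/def2-TZVP//B3LYP-D3(BJ)/def2-SVP raises the barrier, counted from the separated molecules, by 6.8 kcal/mol.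

Now you can ask for the barriers themselves. In the calculation, the barrier in electronic energy above the separated molecules in the gas phase, always with the saddle point and the minima on both sides as optimised at B3LYP-D3(BJ)/def2-SVP, comes to 58.4 kcal/mol at B3LYP-D3(BJ)/def2-SVP, 65.6 kcal/mol at B3LYP/def2-SVP and 65.2 kcal/mol at ωB97M-V/def2-TZVP.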